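`C[S@@H+:4][Si-:2](c1c(F)c(F)c(F)c(F)c1F)c1c(F)c(F)c(F)c(F)c1F`

Notes to self, so I can reread this later. Two bonds to track: Si2-H4 forms and S4-H4 breaks, in `C[S@@H+:4][Si-:2](c1c(F)c(F)c(F)c(F)c1F)c1c(F)c(F)c(F)c(F)c1F>>C[S:4][SiH:2](c1c(F)c(F)c(F)c(F)c1F)c1c(F)c(F)c(F)c(F)c1F`. As drawn, from left to right, this step is a shift of a hydrogen from sulfur to silicon in the Lewis adduct of a silylene with a single thiol molecule, the second half of the insertion into the S-H bond, computed in the gas phase.

Reading the left side: S4 carries the methyl group, H4 and Si2, and it bears the formal plus charge. Si2 carries S4 and two pentafluorophenyl rings, each ring with five fluorine atoms, and it bears the formal minus charge. Reading the right side: both formal charges are gone, S4 is left with the methyl group and Si2, and Si2 now holds the former H4 as well as S4 and the two rings. Sulfur goes from three bonds to two, silicon from three to four. The hydrogen is the one atom that changes partner.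

There is one saddle point here, yet "the barrier" can be quoted as several numbers, all correct. So, the open questions. How high is the saddle point between these two structures? What happens to that number when only the method changes and the geometries stay put? What does a continuum solvent do to it? And where does the step end up in energy?

Convention for everything below: unless something else is named, barriers are counted from the minimum at the reactant end of the path and given in electronic energy, in the gas phase, at ωB97M-V/def2-TZVP//B3LYP-D3(BJ)/def2-SVP. For the passage of H4 from S4 to Si2, the calculation gives a 23.5 kcal/mol barrier at ωB97M-V/def2-TZVP//B3LYP-D3(BJ)/def2-SVP in the gas phase, in electronic energy, above the minimum at the reactant end of the path.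

Next, the method. With the saddle point and the minima on both sides kept as optimised at B3LYP-D3(BJ)/def2-SVP, the barrier in electronic energy above the minimum at the reactant end of the path in the gas phase comes to 20.9 kcal/mol at B3LYP-D3(BJ)/def2-SVP, 24.5 kcal/mol at M06-2X/6-311+G(d,p), 24.4 kcal/mol at M06-2X/6-31G(d), 23.1 kcal/mol at M06-2X/def2-TZVP and 23.5 kcal/mol at ωB97M-V/def2-TZVP.

Now each of the three M-family entries against the level that made the geometries, one at a time. For the entry with the diffuse functions, from B3LYP-D3(BJ)/def2-SVP to M06-2X/6-311+G(d,p)//B3LYP-D3(BJ)/def2-SVP the barrier, counted from the minimum at the reactant end of the path, rises by 3.6 kcal/mol; both barriers are in electronic energy in the gas phase. For the second entry, from B3LYP-D3(BJ)/def2-SVP to M06-2X/6-31G(d)//B3LYP-D3(BJ)/def2-SVP the barrier, counted from the minimum at the reactant end of the path, rises by 3.5 kcal/mol; both barriers are in electronic energy in the gas phase. The remaining one: from B3LYP-D3(BJ)/def2-SVP to M06-2X/def2-TZVP//B3LYP-D3(BJ)/def2-SVP the barrier, counted from the minimum at the reactant end of the path, rises by 2.2 kcal/mol; both barriers are in electronic energy in the gas phase.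

One last pass over the barrier. For the first solvent, going from the gas phase to a conductor-like polarizable continuum model of acetonitrile at B3LYP-D3(BJ)/def2-SVP, in electronic energy, raises the barrier, counted from the minimum at the reactant end of the path, by 3.7 kcal/mol, and going from the gas phase to the SMD (solvation model based on density) continuum model of acetonitrile at B3LYP-D3(BJ)/def2-SVP, in electronic energy, raises the barrier, counted from the minimum at the reactant end of the path, by 2.8 kcal/mol. For the second solvent, going from the gas phase to a conductor-like polarizable continuum model of toluene at B3LYP-D3(BJ)/def2-SVP, in electronic energy, raises the barrier, counted from the minimum at the reactant end of the path, by 2.0 kcal/mol, and going from the gas phase to the SMD (solvation model based on density) continuum model of toluene at B3LYP-D3(BJ)/def2-SVP, in electronic energy, raises the barrier, counted from the minimum at the reactant end of the path, by 1.1 kcal/mol.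

That leaves the far end of the path, the neutral structure with the former H4 on Si2.

The step has a reaction energy of -39.4 kcal/mol at B3LYP-D3(BJ)/def2-SVP in the gas phase, in electronic energy, between the minima at the two ends of the path. It also has a reaction energy of -41.5 kcal/mol at ωB97M-V/def2-TZVP//B3LYP-D3(BJ)/def2-SVP in the gas phase, in electronic energy, between the minima at the two ends of the path.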